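The ring in which the bonds change has five atoms at the saddle point, and the drawn reaction names them: `[CH2:2]=[S+:6][O-:7].O=[N+]([O-])c1ccc([C:3]#[CH:4])cc1>>O=[N+]([O-])c1ccc([C:3]2=[CH:4][O:7][S:6][CH2:2]2)cc1`. Two partners stand on the left. The first, `[CH2:2]=[S+:6][O-:7]`, is a chain of three heavy atoms: the methylene carbon C2 is double-bonded to S6, and S6 is singly bonded to O7. As drawn, S6 bears a formal positive charge and O7 a formal negative charge, and the chain has two ends, C2 and O7, with sulfur between them. The second, `[CH:4]#[C:3]c1ccc([N+](=O)[O-])cc1`, offers two carbons, C3 and C4, joined by a triple bond. C4 is the terminal carbon and bears a hydrogen; C3 bears a benzene ring, and that ring carries a nitro group para to C3. Two chain ends and two alkyne carbons can pair in two ways. The drawn product, `O=[N+]([O-])c1ccc([C:3]2=[CH:4][O:7][S:6][CH2:2]2)cc1`, shows which pairing this step makes: the methylene carbon C2 joins the aryl-bearing carbon C3, and O7 joins the terminal carbon C4. The product holds a five-membered ring. Read round from C3, that ring has a double bond from C3 to C4, then single bonds from C4 to O7, from O7 to S6, from S6 to C2 and from C2 back to C3. The two new bonds are C2-C3 and O7-C4. In the same step, C2-S6 drops to a single bond, and C3-C4, a triple bond as drawn, drops to a double bond. The drawn product has no formal charge on S6 or O7, and the nitro group stands on the benzene ring as it did on the left.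

No structure was relaxed in a solvent: each number there rests on single points at the gas-phase geometries and is set against the gas phase; energies are electronic, at B3LYP-D3(BJ)/def2-SVP, the barrier counted from the complex of the two partners; 0.5 kcal/mol or less counts as about the same. The calculation finds a barrier of 19.8 kcal/mol in the gas phase. With the conductor-like model, acetonitrile raises the barrier by 0.4 kcal/mol; toluene raises it by 0.2 kcal/mol: both count as about the same as in the gas phase. With SMD, acetonitrile lowers the barrier by 0.8 kcal/mol; toluene lowers it by 0.7 kcal/mol. For acetonitrile SMD leaves the barrier 1.2 kcal/mol below the conductor-like model's, the larger of the two gaps between the models. By charge is meant the IAO charge. The labelled atoms are the methylene carbon C2, S6, O7 and the two alkyne carbons C3 and C4; at them C2-C3 and O7-C4 form, C2-S6 drops to a single bond and C3-C4 drops to a double bond. At the transition state the labelled atoms bear 0.52 e less charge, signs aside, than at the reactant end of the path. In every 100 steps computed alike whose labelled atoms bear over 0.10 e less charge, signs aside, at the transition state, acetonitrile in the conductor-like model lowers the barrier in 31, raises it in 34 and leaves it about the same in 35: this step belongs to the 35 with about the same barrier; in SMD acetonitrile lowers this step's barrier. With the geometries unchanged, a better level, ωB97M-V/def2-TZVP, gives this step a gas-phase barrier of 27.3 kcal/mol.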